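Read off the drawing, the reaction `N[C:6](=O)/[C:5]([OH:3])=[CH:2]/N>>[H]/[O+:3]=[C-:5]/[CH:2](N)[C:6](N)=O` has a hydroxyl group on C5 and an amino group on C2, with a carbonyl oxygen and a second amino group on C6.

What changes in this step is this: a carbon-carbon bond forms, a carbon-carbon bond breaks, a carbon-oxygen single bond becomes a double bond and a carbon-carbon double bond becomes a single bond; the class of this step holds steps that start from one molecule, taken from a public data set and computed anew, that share one pattern of such changes with it. The class takes in which changing bonds share an atom and leaves out all else in a structure; in size the members go up to 10 non-hydrogen atoms.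

What is the reactant? It is an open chain of three carbons in which C5 and C2 share a double bond. C5 bears the hydroxyl group, with O3 as its oxygen, and is joined to C6, the carbon of a primary amide. C2 bears the amino group and one hydrogen.

Which bonds change, and between which atoms? The amide group shifts from C5 to C2: C6-C5 breaks and C6-C2 forms. C5-C2 drops to a single bond, and C5-O3 rises to a double bond.

What is new in the product? C2 now bears the amide group beside its amino group and its hydrogen. C5 has two bonded neighbours, C2 and O3. As drawn, C5 carries a formal negative charge and O3 a formal positive charge.

What do the reacting atoms form at the saddle point? C6, C5 and C2 form a three-membered ring there, and O3 lies outside it.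

Barriers from the minimum at the reactant end of the path, in electronic energy, in the gas phase, on geometries optimised at B3LYP-D3(BJ)/def2-SVP.

At B3LYP/def2-SVP this step's barrier is 66.6 kcal/mol, at B3LYP-D3(BJ)/def2-SVP 65.9 kcal/mol: a move by -0.7 kcal/mol. For that change the class's median is -0.4 kcal/mol over 73 steps computed alike; eight of ten lie between -0.9 kcal/mol and +0.3 kcal/mol; this step lies inside that span. In the median the class hardly moves, by -0.4 kcal/mol: what matters is the allowance; what carries over to a next step computed alike is the barrier at B3LYP/def2-SVP plus the class's median, with an allowance of 0.7 kcal/mol, as an estimate of the barrier at B3LYP-D3(BJ)/def2-SVP: eight of ten or more of the counted steps lay inside. Left as it stands, this step's 66.6 kcal/mol at B3LYP/def2-SVP lies 0.7 kcal/mol from its barrier at B3LYP-D3(BJ)/def2-SVP; adding the median gives 66.2 kcal/mol and leaves 0.3 kcal/mol: within the allowance. The 73 steps counted include this step.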